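Seeing `[BH3-:7][NH3+:3].Brc1ccc([C:6](C2CC2)=[O:9])cc1>>[BH2:7][NH2:3].Brc1ccc([C@@H:6](C2CC2)[OH:9])cc1`, the forecaster reasoned that the two hydrogens would travel with opposite polarity, H7 as a hydride and H3 as a proton.

The step drawn here, read from left to right, is a transfer of two hydrogens from an amine borane to a carbonyl group.

Partner A is `[BH3-:7][NH3+:3]`, which bears H7, N3, H3 and B7, and partner B is `[O:9]=[C:6](c1ccc(Br)cc1)C1CC1`, which bears C6 and O9.

What can be read off the drawing? On the left, B7 and N3 are joined, and C6 carries a cyclopropyl ring and a bromophenyl ring, with a double bond to O9. On the right, C6-O9 drops to a single bond. The new bonds are H7-C6 and H3-O9, while B7-H7 and H3-N3 break.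

What has to be known next is how the two transfers stand to each other. The forecaster reasoned that the hydride part would run ahead of the proton part. It expected H7 to stand fairly close to C6 at the transition state. H3 should stay largely bound to N3 there, with that bond only modestly stretched. The forecaster concluded that the average of the two would be a central transition state.

How high should the climb be? The forecaster reasoned that the bromophenyl ring and the cyclopropyl group would both donate into the carbonyl group. That should make C6 less electrophilic and raise the barrier a little. The para-bromine should offset this slightly. The forecaster also expected an entropic cost for bringing two molecules into a tight arrangement. It judged that these effects would decide the free-energy barrier.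

Now the calculation, one question at a time. Energies are given in free energy (low modes after Grimme, 1 atm) at ωB97M-V/def2-TZVP//B3LYP-D3(BJ)/def2-SVP in the gas phase, unless something else is named, and a barrier is counted from the separated molecules. Is there anything to stop at on the way across? The path has a single stage.

What goes into the electronic barrier? The 22.9 kcal/mol of electronic energy to distort partner A, the 16.5 kcal/mol of electronic energy to distort partner B and the electronic interaction energy of -36.1 kcal/mol between them add up to the barrier of 3.3 kcal/mol in electronic energy above the separated molecules at B3LYP-D3(BJ)/def2-SVP in the gas phase. The computed step has a barrier in free energy (low modes after Grimme, 1 atm) above the separated molecules at ωB97M-V/def2-TZVP//B3LYP-D3(BJ)/def2-SVP in the gas phase that comes to 19.0 kcal/mol. The blind forecast of 28.0 kcal/mol for the barrier in free energy (low modes after Grimme, 1 atm) above the separated molecules at ωB97M-V/def2-TZVP//B3LYP-D3(BJ)/def2-SVP in the gas phase came out 9.0 kcal/mol too high.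

And where does the step finish? The calculation returns a reaction energy in free energy (low modes after Grimme, 1 atm) between the separate, relaxed molecules of the two sides at ωB97M-V/def2-TZVP//B3LYP-D3(BJ)/def2-SVP in the gas phase that comes to -15.2 kcal/mol.

Next come the distances, beginning with the hydrogen that reaches carbon. For H7, the computed path holds an H7-C6 distance of 1.11 Å at the product end of the path and an H7-C6 distance of 1.39 Å at the transition state. The forecast of 1.45 Å for H7-C6 came out 0.06 Å too long, which counts as a hit.

The hydrogen on nitrogen needs the same check. For H3, the path starts from an H3-N3 distance of 1.03 Å at the reactant end of the path and reaches an H3-N3 distance of 1.17 Å at the transition state. The forecast of 1.18 Å for H3-N3 came out 0.01 Å too long, which counts as a hit.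

Distances alone leave open what happens to the electrons. Charges are IAO charges and bond orders are Wiberg bond orders in the IAO basis, at B3LYP-D3(BJ)/def2-SVP. Which way does charge go between the molecules? Partner A has given up 0.26 e of charge at the transition state, and partner B has taken up 0.26 e of charge at the transition state. Which orbital pairing has the narrower gap? The gap from the HOMO of partner A to the LUMO of partner B at B3LYP-D3(BJ)/def2-SVP, 5.5 eV, is smaller than the gap from the HOMO of partner B to the LUMO of partner A at B3LYP-D3(BJ)/def2-SVP, 7.1 eV.

What of the two heavy-atom bonds that stay in place? The saddle point has a bond order of 1.31 for C6-O9 at the transition state and a bond order of 0.92 for B7-N3.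

That leaves the four bonds on which the drawing turns, taken a pair at a time. H7-C6 has made 45% of its change in bond order, and B7-H7 has made 48% of its change in bond order. H3-O9 has made 34% of its change in bond order, and H3-N3 has made 33% of its change in bond order. Comparing the two bonds that break, at the transition state, B7-H7 is further along than H3-N3.

How far along does the saddle point stand overall? On average the four forming and breaking bonds stand at 40% of their change in bond order at the transition state. The blind forecast that the transition state would be central does not hold: the transition state is early.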